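Let us put on the board what the forecaster could see, and what it could not. It had the two reactants, `[H]/N=[C:2](/C)[N:6](C)C` and `N[C:7]#[N:8]`, the product `[H]/N=[C:2](C)\[N:8]=[C:7](\N)[N:6](C)C`, and the list of changing bonds. It had no length, no bond order and no energy.

We read the drawings ourselves. In the reactant, C2 carries an imine nitrogen, a methyl group and the dimethylamino nitrogen N6. The other reactant has C7 triply bonded to N8, with an amino group on C7. In the product, N8 sits between C2 and C7, and N6 is bonded to C7. So N6-C7 forms, C2-N8 forms and N6-C2 breaks, and the reacting atoms make a ring of four atoms at the transition state.

Now the forecaster's reasoning. It expected the small ring to be costly. The forecaster reasoned that the cyano group would have to bend away from linearity. It also thought that N6 would give up its conjugation with the amidine as it begins to bridge two carbons. On the helping side, the forecaster argued that the amino group on C7 should make N8 a better nucleophile toward C2, and that the imine nitrogen could take up charge. The forecaster judged that these costs would outweigh the help, and that the attraction between the two partners should trim the barrier only slightly. For the geometry, the forecaster pictured a transition state that would mainly be the transfer of N6. It expected N6-C2 to be clearly stretched from its conjugated single-bond length. It expected N6-C7 to be long still, because in the forecaster's view the amine would migrate only as C7 becomes electrophilic on bending. Weighing one bond well made against one moderately stretched and one only partly made, the forecaster judged that the transition state would be central.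

The RGD1 data set reports no path followed from this saddle point at a DFT level; it assigned the saddle point to this reaction with a trained classifier. The saddle point and the energies are the set's: electronic energies at B3LYP-D3/TZVP in the gas phase, each side as the set optimised it, each molecule on its own. Ours, at B3LYP-D3(BJ)/def2-SVP on the set's geometries, are the bond orders (Wiberg, IAO basis) and the IAO charges.

We begin with the geometry of the four-atom ring. For the new bond to the dimethylamino nitrogen, the optimised saddle point has N6-C7 at 1.55 Å at the transition state. The forecast of 1.98 Å for N6-C7 came out 0.43 Å too long. The bond that breaks comes next on the board, and here we find N6-C2 at 1.69 Å. On that stretch, the forecast of 1.62 Å for N6-C2 came out 0.07 Å too short, which counts as a hit. The remaining contact closes the ring, with C2-N8 at 2.11 Å.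

How far has each bond come in bond order? We write the shares under the lengths: N6-C7 stands at 70% of its change in bond order, and C2-N8 stands at 27% of its change in bond order. For the two forming bonds, at the transition state, C2-N8 is less advanced than N6-C7. The forecaster's guess of the opposite order, with C2-N8 well made and N6-C7 only partly made, does not hold. As for the breaking bond, N6-C2 stands at 41% of its change in bond order at the transition state. On average the three forming and breaking bonds stand at 46% of their change in bond order. Regarding where the saddle point lies between the two sides, the blind forecast that the transition state would be central holds: the transition state is central.

That leaves the energies. Between reactants and product the calculation gives a reaction energy of -16.4 kcal/mol. For the back reaction it has a reverse barrier of 67.2 kcal/mol above the product. In the forward direction we write down a barrier above the separate reactants that comes to 50.8 kcal/mol. The blind forecast of 40.0 kcal/mol for the barrier came out 10.8 kcal/mol too low.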